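Student: I drew the addition of `[CH2:7]=[CH:2]C#N` to `C/[CH:1]=[CH:4]/[CH:8]=[CH:9]/Cl`; how high is its barrier, and how does that number depend on the level at which it is evaluated?

Tutor: Start with the ring in which the bonds change. At the saddle point the reacting atoms C1, C4, C8, C9, C7 and C2 form a ring of six atoms, and its shape is exo. Here is the whole step with its labels: `C/[CH:1]=[CH:4]/[CH:8]=[CH:9]/Cl.N#C[CH:2]=[CH2:7]>>C[C@@H:1]1[CH:4]=[CH:8][C@H:9](Cl)[CH2:7][C@H:2]1C#N`. Read the changes off the drawing. C1-C2 forms and C9-C7 forms; these are the two new bonds, and they join the ends of the four-carbon chain to the two alkene carbons of the nitrile. C4-C8 rises to a double bond. C1-C4 drops to a single bond, C8-C9 drops to a single bond, and C2-C7 drops to a single bond. C1 carries the methyl group, C9 the chlorine and C2 the cyano group, and all three are stereocentres in the product `C[C@@H]1C=C[C@H](Cl)C[C@H]1C#N`.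

The saddle point and the minima on both sides were optimised at B3LYP-D3(BJ)/def2-SVP in the gas phase. Every other level is a single point on those structures. A word on conventions: unless something else is named, an energy here is an electronic energy at B3LYP-D3(BJ)/def2-SVP in the gas phase, and a barrier is counted from the separated molecules.

What does each of the other levels do to the barrier? Take them by name, starting with the same basis set. As a start, going from B3LYP-D3(BJ)/def2-SVP to B3LYP/def2-SVP//B3LYP-D3(BJ)/def2-SVP, in electronic energy in the gas phase, raises the barrier, counted from the separated molecules, by 10.0 kcal/mol. Next, going from B3LYP-D3(BJ)/def2-SVP to B3LYP-D3(BJ)/def2-TZVP//B3LYP-D3(BJ)/def2-SVP, in electronic energy in the gas phase, raises the barrier, counted from the separated molecules, by 3.5 kcal/mol. Then, going from B3LYP-D3(BJ)/def2-SVP to PBE0-D3(BJ)/def2-TZVP//B3LYP-D3(BJ)/def2-SVP, in electronic energy in the gas phase, moves the barrier, counted from the separated molecules, by 0.6 kcal/mol, which counts as about the same. Finally, going from B3LYP-D3(BJ)/def2-SVP to ωB97X-D/6-311+G(d,p)//B3LYP-D3(BJ)/def2-SVP, in electronic energy in the gas phase, raises the barrier, counted from the separated molecules, by 5.6 kcal/mol.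

And how high is the barrier itself at each of them? In the calculation, with the saddle point and the minima on both sides kept as optimised at B3LYP-D3(BJ)/def2-SVP, the barrier in electronic energy above the separated molecules in the gas phase comes to 11.7 kcal/mol at B3LYP-D3(BJ)/def2-SVP, 21.7 kcal/mol at B3LYP/def2-SVP, 15.2 kcal/mol at B3LYP-D3(BJ)/def2-TZVP, 12.3 kcal/mol at PBE0-D3(BJ)/def2-TZVP and 17.3 kcal/mol at ωB97X-D/6-311+G(d,p).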